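Exam question: for the reaction `F[C:7][Cl:1].C[SiH:9](C)c1ccc(C#N)cc1>>C[Si:9](C)(c1ccc(C#N)cc1)[C@H:7](F)[Cl:1]`, follow the path from the reactant end to the product end and state where the transition state lies, how far the bond changes have come there and how high the barrier is.

Answer. On the left, C7 carries two atoms only, a fluorine and Cl1, and it bears no hydrogen. The partner has Si9 at its centre, with four groups on it: two methyl groups, a phenyl ring with a cyano group in the para position, and H9. H9 is the sole hydrogen on Si9. On the right, C7 carries four different atoms: the fluorine, Cl1, the former H9 and Si9. As drawn, C7 is a stereocentre in the product. Si9 still carries both methyl groups and the ring, and it now bears no hydrogen. The cyano group stands on the ring on both sides, and the ring stands on Si9 on both sides.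

Reading the two sides against each other gives the bonds that change. C7-Si9 is a new bond. C7-H9 is a new bond. Si9-H9 breaks. So two bonds form and one breaks, and H9 passes from Si9 to C7.

As drawn, from left to right, this step is an insertion of a singlet carbene into the Si-H bond of a hydrosilane.

Now to the path. Here, energies are given in electronic energy at B3LYP-D3(BJ)/def2-SVP in the gas phase and a barrier is counted from the complex of the two partners, unless something else is named. Likewise, bond orders are Wiberg bond orders in the IAO basis. The path runs in one stage.

The atoms to watch are C7, Si9 and H9, and the three distances among them. For these three pairs, the point at 1% of the stretch of the path in which the bonds change has an electronic energy at B3LYP-D3(BJ)/def2-SVP in the gas phase of 3.5 kcal/mol above the complex of the two partners, with 3.06 Å for C7-Si9 (bond order 0.05), 2.37 Å for C7-H9 (0.04), 1.50 Å for Si9-H9 (0.87).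

Where does the transition state lie? The transition state lies at 65% of the stretch of the path in which the bonds change.

How far have the bond changes come there? Judged by how far the bond changes have come at the transition state, 37% on average (under 40% early, over 60% late), the transition state is early; the per cent of the stretch says where it lies on the way, which is another measure.

How high is the barrier? The climb comes out as a barrier of 8.7 kcal/mol in electronic energy above the complex of the two partners at B3LYP-D3(BJ)/def2-SVP in the gas phase, next to a barrier of 8.7 kcal/mol in electronic energy above the complex of the two partners at ωB97M-V/def2-TZVP//B3LYP-D3(BJ)/def2-SVP in the gas phase.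

For C7-Si9, C7-H9 and Si9-H9 once more, the point at 65% of the stretch of the path in which the bonds change has an electronic energy at B3LYP-D3(BJ)/def2-SVP in the gas phase of 8.7 kcal/mol above the complex of the two partners, with 2.28 Å for C7-Si9 (bond order 0.35), 1.75 Å for C7-H9 (0.32), 1.56 Å for Si9-H9 (0.60).

From the point at 65% of that stretch the energy has 76.8 kcal/mol yet to fall to the minimum at the product end of the path. The step has a reaction energy that comes to -68.1 kcal/mol in electronic energy between the minima at the two ends of the path at B3LYP-D3(BJ)/def2-SVP in the gas phase.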